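Question: in the step `COC(=O)[C:7]1=[CH:9][C@H:1]2[C@@H]([Se]C)C[C@@H:4]1[O:6][C:3]2=O>>COC(=O)[C:7]1=[CH:4]C[C@H]([Se]C)[CH:1]=[CH:9]1.O=[C:3]=[O:6]`, read from left to right, what stands at the reacting atoms, which bonds are gone on the product side and which are new?

The step drawn here, read from left to right, is a retro-Diels-Alder loss of carbon dioxide from the bicyclic adduct of a 2-pyrone and an alkene.

In the reactant `COC(=O)[C:7]1=[CH:9][C@H:1]2[C@@H]([Se]C)C[C@@H:4]1[O:6][C:3]2=O`, C1 and C4 are the bridgeheads, each carrying one hydrogen, and three bridges of two atoms join them. One bridge is the lactone: C3 is its carbonyl carbon, bonded to C1, and O6 is its ring oxygen, bonded to C4. Another is the carbon-carbon double bond C9-C7, with C9 bonded to C1 and C7 bonded to C4; C7 bears the methyl ester group and C9 carries one hydrogen. The remaining bridge runs from C1 through a carbon bearing the methylselanyl group to a methylene carbon bonded to C4.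

On the product side, C1-C3 and C4-O6 are gone. The drawing has no bond between atoms that are unbonded on the reactant side. C3, O6 and the carbonyl oxygen make up the carbon dioxide `O=[C:3]=[O:6]`, in which O6-C3 rises to a double bond. The other product, `COC(=O)[C:7]1=[CH:4]C[C@H]([Se]C)[CH:1]=[CH:9]1`, is a cyclohexadiene, a ring of six carbon atoms with two conjugated double bonds. In it, C1-C9 rises to a double bond, C7-C4 rises to a double bond, and C9-C7 drops to a single bond. C1 and C4 are the ends of this diene, with the ester group on its inner carbon C7. The carbon bearing the methylselanyl group adjoins C1, and the methylene carbon adjoins C4.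

The geometries come from B3LYP-D3(BJ)/def2-SVP and stay the same at both levels; each reaction energy is taken between the separate, relaxed molecules of the two sides; all energies are electronic energies in the gas phase.

At M06-2X/def2-TZVP this step's reaction energy is -6.4 kcal/mol; at ωB97M-V/def2-TZVP it is -4.0 kcal/mol: a shift of +2.4 kcal/mol.

For this class (384 counted steps), shifts run from +1.4 kcal/mol to +2.4 kcal/mol in eight cases of ten, with a median of +1.8 kcal/mol; among those counted, this step lies at the upper end of that span.

As to a further step of the class, the estimate of the reaction energy at ωB97M-V/def2-TZVP is the value at M06-2X/def2-TZVP plus 1.8 kcal/mol, with a margin of 0.6 kcal/mol (how far the span above reaches from its median); such a margin covers the move from one level to the other and says nothing of the error left at the second.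

On this step: -6.4 kcal/mol plus 1.8 kcal/mol gives -4.6 kcal/mol; the calculation at ωB97M-V/def2-TZVP has -4.0 kcal/mol; the difference, 0.6 kcal/mol, is inside the margin.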